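Start with the groups that sit on and next to the reacting atoms, and keep the drawn reaction in front of you: `C[N+:9](=[CH2:7])[N-:3]C(=O)C(F)(F)F.Br[C:2]#[CH:5]>>C[N:9]1[CH2:7][C:2](Br)=[CH:5][N:3]1C(=O)C(F)(F)F`. The step drawn here, read from left to right, is a 1,3-dipolar cycloaddition of an azomethine imine to an alkyne.

What do you see on the left? One molecule, `[CH2:7]=[N+:9](C)[N-:3]C(=O)C(F)(F)F`, holds a chain of three reacting atoms: C7, N9 and N3. C7 is a methylene end, bearing two hydrogens and double-bonded to N9. N9 carries the formal positive charge and a methyl group, and a single bond joins it to N3. N3 carries the formal negative charge, and a trifluoroacetyl group stands on it, joined through its carbonyl carbon.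

And the other molecule? `[CH:5]#[C:2]Br` is bromoacetylene, two carbons joined by a triple bond. C2 bears the bromine and C5 bears the hydrogen.

Which atoms meet? The two ends of the chain bond to the two ends of the alkyne, with C7 on C2 and N3 on C5. The carbon with the bromine is therefore joined to the methylene end, and the carbon with the hydrogen is joined to the nitrogen with the acyl group.

How many bonds form? Two: C7-C2 and N3-C5 are the new bonds. What else changes? C7-N9 drops to a single bond, and C2-C5 drops to a double bond. No bond is drawn as breaking, and the nitrogen-nitrogen bond is single on both sides.

What is new in the product, `C[N:9]1[CH2:7][C:2](Br)=[CH:5][N:3]1C(=O)C(F)(F)F`? It has a five-membered ring with two adjacent nitrogens, and both formal charges are gone. In that ring, N9 bears the methyl group, N3 the trifluoroacetyl group, C2 the bromine, C5 the hydrogen, and C7 two hydrogens.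

Both barriers count from the separated molecules, at B3LYP-D3(BJ)/def2-SVP, with geometries and harmonic frequencies of that level, as ideal gases at 298.15 K and 1 atm each; in this class two molecules meet at the saddle point. Added here are the changes in zero-point energy and thermal enthalpy and the entropy term, which is minus the temperature times the change in entropy. This reaction's barrier: 6.4 kcal/mol in electronic energy, 18.6 kcal/mol in free energy; the correction is +12.2 kcal/mol. By itself the entropy term is +11.9 kcal/mol: two molecules that moved freely are one unit at the saddle point, and that motion is now vibration. In the 54 reactions counted for this class the median correction is +13.2 kcal/mol, four in five from +11.7 kcal/mol to +15.0 kcal/mol; here it lies inside that range. What to try on a further reaction of the class: add 13.2 kcal/mol, allow a margin of 1.8 kcal/mol; at least four cases in five stayed inside that. Here: 19.6 kcal/mol by the sum, 18.6 kcal/mol by the calculation: 1.0 kcal/mol apart, inside the margin.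

How often such an estimate holds was counted on some computed cases of the class; for further cases it may hold less often.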